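Take the reaction as drawn, and start with the groups around the reacting atoms: `COC[C:3]([CH:8]=[CH2:7])=[N+:5]=[N-:2]>>COC[C:3]1=[CH:8][CH2:7][N:2]=[N:5]1`. The step drawn here, read from left to right, is a 1,5-electrocyclisation of a vinyldiazo compound to a 3H-pyrazole.

What sits at C3? Three neighbours: a methoxymethyl group, the vinyl group and the diazo group, and C3 bears no hydrogen. The methoxymethyl group is a methylene carbon carrying an ether oxygen, and that oxygen carries a methyl group. Now follow the vinyl group away from C3. You reach C8, which bears one hydrogen, and then C7, a methylene end with two hydrogens. And the diazo group? It is a chain of two nitrogens: N5 is bonded to C3 and carries the formal positive charge, while N2 is the terminal atom and carries the formal negative charge. You can now read the open chain of five atoms from one end to the other: C7, C8, C3, N5, N2.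

What happens between the two ends of that chain? C7-N2 forms, and this is the one new bond of the step, so a ring closes. No bond breaks as drawn. What becomes of the vinyl double bond? C7-C8 drops to a single bond, and C8-C3 rises to a double bond, while C3-N5 drops to a single bond. The product is a neutral five-membered ring with no formal charges left: C7 keeps its two hydrogens and now bears N2, and C3 keeps its methoxymethyl group and now carries the ring's carbon-carbon double bond.

The geometries come from B3LYP-D3(BJ)/def2-SVP; the barriers, electronic energies in the gas phase, count from the reactant at its lowest located minimum. 26.2 kcal/mol at B3LYP/def2-SVP, 25.8 kcal/mol at B3LYP-D3(BJ)/def2-SVP: this step's barrier moves by -0.4 kcal/mol between the two. Eight of ten of the 54 steps of its class computed alike show a move between -0.7 kcal/mol and -0.1 kcal/mol, with a median of -0.3 kcal/mol: this step lies inside that span. A small median move, -0.3 kcal/mol: on a next step of this class computed alike allow for 0.4 kcal/mol around the barrier at B3LYP/def2-SVP with the median added: so near the sum came to the barrier at B3LYP-D3(BJ)/def2-SVP in eight of ten or more of these steps. Held against this step: the sum, 25.9 kcal/mol, lies 0.1 kcal/mol from the barrier at B3LYP-D3(BJ)/def2-SVP, 25.8 kcal/mol: inside the allowance.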